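Look at the ether `[CH:7]#[C:4][C@H:8]([O:9][CH:3]=[CH2:1])c1cccc(OC)c1` with me. On seeing it beside its product `COc1cccc(C=C=CCC=O)c1`, the forecaster thought at once of electrons passing round a closed loop of reacting atoms in one motion. The forecaster pictured no charge developing completely on any atom along the way.

What can you read off the drawing yourself? C1 and C3 are the two vinyl carbons, O9 is the ether oxygen, C8 is the carbon that bears the aryl ring, and C4 and C7 are the two alkyne carbons, with C7 at the open end. The labelled reaction is `COc1cccc([C@H:8]([C:4]#[CH:7])[O:9][CH:3]=[CH2:1])c1>>COc1cccc([CH:8]=[C:4]=[CH:7][CH2:1][CH:3]=[O:9])c1`. C1-C7 forms. O9-C8 breaks. C3-O9 rises to a double bond, and so an aldehyde stands at one end of the product. C8-C4 rises to a double bond as well. C1-C3 drops to a single bond, and C4-C7 drops from a triple to a double bond. The methoxy group sits meta to the point of attachment on the ring.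

Now the reasoning toward the guesses. The forecaster reasoned that the aryl ring on C8 could take up any positive character left there as the oxygen departs. It reasoned that this should bring the barrier down against an unsubstituted parent, and that it should push the geometry toward a dissociative look. The breaking bond was expected to be stretched a good way while the forming bond would still be long. The forecaster judged the methoxy group to be a spectator. It thought the open alkyne end would let C1 approach easily. And where on the path would the saddle point lie? The forecaster argued that turning an enol ether into a carbonyl should release energy, and that this should pull the transition state toward the reactant side. It thought the bond breaking brought in by the aryl group would counter that pull, so it guessed a central transition state.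

Turn to the optimised saddle point, where the reacting atoms form a ring of six atoms. How long is the forming bond there? The geometry has C1-C7 at 2.43 Å at the transition state, against C1-C7 at 1.51 Å at the product end of the path. On that distance, the blind forecast of 2.28 Å for C1-C7 at the transition state is 0.15 Å shorter than the calculated value and counts as a hit. And the bond to oxygen? It starts with O9-C8 at 1.43 Å at the reactant end of the path, and the saddle point shows O9-C8 at 1.90 Å at the transition state. The forecast of 1.98 Å for O9-C8 is 0.08 Å longer than the calculated value and counts as a hit.

Lengths tell you where the atoms are; bond orders tell you how far the change has come. A word on definitions: the charges are IAO charges and the bond orders are of Wiberg's kind, in the IAO basis, at B3LYP-D3(BJ)/def2-SVP. In these terms C1-C7 has made 23% of its change in bond order at the transition state, and O9-C8 has made 53% of its change in bond order. You can also take both bonds at once: on average the two forming and breaking bonds stand at 38% of their change in bond order. As to the place of the saddle point on the path, the blind forecast that the transition state would be central does not hold: the saddle point is early.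

How high is the climb? You need a convention before any energy: what follows is electronic energy with zero-point energy at PBE0-D3(BJ)/def2-SVP on geometries from B3LYP-D3(BJ)/def2-SVP in the gas phase wherever nothing else is named, with each barrier counted from the minimum at the reactant end of the path. The overall change in energy comes out as a -30.4 kcal/mol reaction energy in electronic energy with zero-point energy between the minima at the two ends of the path at PBE0-D3(BJ)/def2-SVP//B3LYP-D3(BJ)/def2-SVP in the gas phase. For the climb itself, the calculation arrives at a barrier of 24.5 kcal/mol in electronic energy with zero-point energy above the minimum at the reactant end of the path at PBE0-D3(BJ)/def2-SVP//B3LYP-D3(BJ)/def2-SVP in the gas phase. Set against this number, the blind forecast of 27.0 kcal/mol for the barrier in electronic energy with zero-point energy above the minimum at the reactant end of the path at PBE0-D3(BJ)/def2-SVP//B3LYP-D3(BJ)/def2-SVP in the gas phase lies 2.5 kcal/mol over the calculated value.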